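`O=C1CCC[CH:8]=[C:4]1F.FC(F)(F)[C:5](=[O:6])[O:2][OH:9]>>O=C1CCC[C@@H:8]2[C@@:4]1(F)[O:9]2.FC(F)(F)[C:5]([OH:6])=[O:2]`

`O=C1CCC[CH:8]=[C:4]1F.C[C:5](=[O:6])[O:2][OH:9]>>O=C1CCC[C@H:8]2[C@:4]1(F)[O:9]2.C[C:5]([OH:6])=[O:2]`

Each of the two reactions drawn here, read from left to right, is an epoxidation of an alkene by a peracid (the Prilezhaev reaction).

One group separates the two reactions: the trifluoromethyl member has a trifluoromethyl group on C5, and the methyl member has a methyl group there. The rest of the reactants is common to both. The alkene partner is a six-membered cyclic ketone with a ring double bond, C8-C4. C4 bears a fluorine atom and is bonded directly to the carbonyl carbon, and C8 bears one hydrogen. The other partner is a peracid: C5 is double-bonded to O6 and single-bonded to O2, and O2 continues through O9 to H9. It is trifluoroperacetic acid in the trifluoromethyl member and peracetic acid in the methyl member.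

In both reactions, C8-O9 and C4-O9 form, O9-O2 and O9-H9 break, and H9-O6 forms. C8-C4 drops to a single bond, O2-C5 rises to a double bond, and C5-O6 drops to a single bond. C5 itself neither gains nor loses a bond to a new partner. The varied group sits on that atom, next to O2 and O6, and further off from C8 and C4. O9 closes a three-membered epoxide ring with C8 and C4, fused to the six-membered ring, and the ketone and the fluorine stay in place. The epoxides are drawn as mirror images, but each reaction gives both enantiomers. The peracid ends as a carboxylic acid with the former H9 on O6: trifluoroacetic acid in the trifluoromethyl member and acetic acid in the methyl member.

A barrier means, for both members, the height above the separated molecules; the barriers are told in electronic energy, all of them at B3LYP-D3(BJ)/def2-SVP; at 1.0 kcal/mol or less a gap counts as too close to call; each structure is the one optimised in the gas phase, and the solvent model is laid on it by a single point. In the gas phase the barrier is 7.9 kcal/mol for the trifluoromethyl member and 13.3 kcal/mol for the methyl member; the trifluoromethyl member's is the lower by 5.4 kcal/mol. The trifluoromethyl member's barrier stands at 6.9 kcal/mol and the methyl member's at 13.5 kcal/mol in a conductor-like polarizable continuum model of acetonitrile; the trifluoromethyl member's is the lower by 6.6 kcal/mol. With the change of medium the trifluoromethyl member's barrier moves by -1.0 kcal/mol and the methyl member's by +0.2 kcal/mol; the gap between the two, counted as the methyl member's barrier less the trifluoromethyl member's, changes from +5.4 kcal/mol to +6.6 kcal/mol, by 1.2 kcal/mol. For the 539 pairs counted in this class, which 397 reactions make up, by size, the median move is 1.7 kcal/mol for a barrier and 0.5 kcal/mol for a gap, and eight gaps of ten move by 1.3 kcal/mol or less; where the gap is called in the gas phase, in 380 pairs, the order holds in the conductor-like model of acetonitrile in 320, turns in 3 and is too close to call in 57; this pair is one of those counted. Where a further pair of the class comes in, the estimate of the gap in the conductor-like model of acetonitrile is the gap in the gas phase, to within 1.3 kcal/mol in eight cases of ten; a single barrier is another matter: its median move, 1.7 kcal/mol, is at least twice the gap's, 0.5 kcal/mol; none of these numbers says how accurate the continuum model is. Here the gap moves by 1.2 kcal/mol and so lies within the 1.3 kcal/mol that eight of ten keep; the trifluoromethyl member has the lower barrier in the gas phase and in the conductor-like model of acetonitrile alike: the order holds.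

How often such an estimate holds was counted on some computed cases of the class; for further cases it may hold less often.

B3LYP-D3(BJ)/def2-SVP puts the gas-phase barriers too low. On the same geometries ωB97M-V/def2-TZVP gives gas-phase barriers of 20.1 kcal/mol for the trifluoromethyl member and 26.0 kcal/mol for the methyl member, though it may overshoot there.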